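Notes to self on the acyl-type shift in `[H]/N=[CH:9]\[C:2](C)(C)[C:1](=[O:7])O`. The bonds: C9-O7 forms and C2-C9 breaks. That is the whole of the making and breaking. Alongside, C2-C1 rises to a double bond and C1-O7 drops to a single bond. With labels the step reads `[H]/N=[CH:9]\[C:2](C)(C)[C:1](O)=[O:7]>>[H]/N=[CH:9]\[O:7][C:1](O)=[C:2](C)C`.

Reading the reactant as drawn: C9 is the imine carbon, attached to the quaternary carbon C2, which carries two methyl groups and the acid carbon C1. O7 is the carbonyl oxygen on C1. The imine carbon leaves C2 and lands on O7, so it moves across C1 from one neighbour of C1 to the other. The product `[H]/N=[CH:9]\[O:7][C:1](O)=[C:2](C)C` has C9 on O7, and C1 still holds its hydroxyl group while being doubly bonded to C2. At the saddle point the reacting atoms C9, C2, C1 and O7 form a ring of four atoms.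

The geometries of the saddle point and of the minima on both sides come from B3LYP-D3(BJ)/def2-SVP; the other levels are single points on those structures.

Questions to keep open. How high is the barrier for this migration? Where does the product minimum lie against the reactant minimum? How far does each number differ when the level is changed?

Convention for everything below: unless something else is named, an energy here is an electronic energy at B3LYP-D3(BJ)/def2-SVP in the gas phase, and a barrier is counted from the minimum at the reactant end of the path.

Starting at the geometry's own level, the migration has a 70.4 kcal/mol barrier in electronic energy above the minimum at the reactant end of the path at B3LYP-D3(BJ)/def2-SVP in the gas phase. For the two ends of the path, the same level finds a reaction energy in electronic energy between the minima at the two ends of the path at B3LYP-D3(BJ)/def2-SVP in the gas phase that comes to 23.4 kcal/mol.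

Next level by name, the one that leaves the dispersion term out. Here the step shows a 69.9 kcal/mol barrier in electronic energy above the minimum at the reactant end of the path at B3LYP/def2-SVP//B3LYP-D3(BJ)/def2-SVP in the gas phase. As for the shift, in electronic energy in the gas phase, the change from B3LYP-D3(BJ)/def2-SVP to B3LYP/def2-SVP//B3LYP-D3(BJ)/def2-SVP moves the barrier, counted from the minimum at the reactant end of the path, by 0.5 kcal/mol, which counts as about the same. The ends of the path come with a reaction energy in electronic energy between the minima at the two ends of the path at B3LYP/def2-SVP//B3LYP-D3(BJ)/def2-SVP in the gas phase that comes to 21.9 kcal/mol.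

Then the third level. The computed result is a 71.2 kcal/mol barrier in electronic energy above the minimum at the reactant end of the path at M06-2X/def2-TZVP//B3LYP-D3(BJ)/def2-SVP in the gas phase. The product side gets a reaction energy in electronic energy between the minima at the two ends of the path at M06-2X/def2-TZVP//B3LYP-D3(BJ)/def2-SVP in the gas phase that comes to 21.3 kcal/mol. For the shift against the geometry's own level, in electronic energy in the gas phase, the change from B3LYP-D3(BJ)/def2-SVP to M06-2X/def2-TZVP//B3LYP-D3(BJ)/def2-SVP moves the barrier, counted from the minimum at the reactant end of the path, by 0.8 kcal/mol, which counts as about the same.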